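Trust nothing yet. Start at the reactant end of the path, where the two molecules are still unjoined, and read only what is drawn: `Clc1ccccc1[N:2]=[N+:8]=[N-:9].C=CC(=O)[CH:6]=[CH2:3]>>C=CC(=O)[C@@H:6]1[N:2](c2ccccc2Cl)[N:8]=[N:9][CH2:3]1`. The step drawn here, read from left to right, is a 1,3-dipolar cycloaddition of an azide to an alkene.

In `[N-:9]=[N+:8]=[N:2]c1ccccc1Cl` a benzene ring carries a chlorine atom and, on the neighbouring ring carbon, the chain N2, N8, N9. N2 is the nitrogen attached to the ring, N8 bears the formal plus charge, and N9, at the open end of the chain, bears the formal minus charge. In `C=CC(=O)[CH:6]=[CH2:3]` a carbonyl carbon carries two vinyl groups. Only one of them takes part: C6 is its carbon attached to the carbonyl group, and C3 is its terminal methylene carbon. The other vinyl group and the carbonyl group are drawn alike on both sides.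

Now the right side. The drawing there holds a five-membered ring of three nitrogens and two carbons. Two bonds form: N2-C6 and N9-C3. The aryl-bearing nitrogen N2 ends up on the carbon that carries the carbonyl group, and the chain end N9 on the methylene carbon. C6-C3 drops to a single bond, and so does N2-N8.

Each claim about these bonds needs a number, and each number needs its terms. Bond orders are Wiberg bond orders in the IAO basis. Unless something else is named, barriers are counted from the complex of the two partners and given in electronic energy, in the gas phase, at B3LYP-D3(BJ)/def2-SVP.

Take N2 and C6, then N9 and C3: what separates each pair at a point on the climb, and at what energy? Once 24% of the stretch of the path in which the bonds change lies behind, the electronic energy at B3LYP-D3(BJ)/def2-SVP in the gas phase has come to 13.0 kcal/mol above the complex of the two partners; N2-C6 measures 2.37 Å (bond order 0.12), N9-C3 measures 2.28 Å (0.19).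

The transition state is the next thing to pin down. Where does it lie? The transition state comes at 47% of the stretch of the path in which the bonds change. What do the same two pairs of atoms show right there? Once 47% of the stretch of the path in which the bonds change lies behind, the electronic energy at B3LYP-D3(BJ)/def2-SVP in the gas phase has come to 16.9 kcal/mol above the complex of the two partners; N2-C6 measures 2.17 Å (bond order 0.30), N9-C3 measures 2.00 Å (0.46). How far have the two forming bonds come by then, measured in bond order? The two forming bonds have made 39% of their change in bond order at the transition state, on average: by that measure (under 40% early, over 60% late) it is early; where it lies on the way, in per cent of the stretch, is another measure. Along the path the bonds change in one stage.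

How high does that saddle point stand? The calculation gives a barrier of 16.9 kcal/mol at B3LYP-D3(BJ)/def2-SVP in the gas phase, in electronic energy, above the complex of the two partners. Beside it stands a barrier of 20.6 kcal/mol at ωB97M-V/def2-TZVP//B3LYP-D3(BJ)/def2-SVP in the gas phase, in electronic energy, above the complex of the two partners.

And what do N2-C6 and N9-C3 show where the stretch of bond change runs out? Once 100% of the stretch of the path in which the bonds change lies behind, the electronic energy at B3LYP-D3(BJ)/def2-SVP in the gas phase has come to 8.8 kcal/mol below the complex of the two partners; N2-C6 measures 1.58 Å (bond order 0.88), N9-C3 measures 1.50 Å (0.98). At 100% of that stretch the path is not yet at its end: the energy there lies 8.0 kcal/mol above the minimum at the product end of the path. For the step as drawn, the computed figure is a reaction energy of -16.8 kcal/mol at B3LYP-D3(BJ)/def2-SVP in the gas phase, in electronic energy, between the minima at the two ends of the path.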